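The bonds to be made and broken stand in `C[BH-:8](C)[N+:1](C1CCC1)=[CH2:2]>>C[B:8](C)[N:1](C1CCC1)[CH3:2]`: H8-C2 forms and B8-H8 breaks. As drawn, from left to right, this step is a hydride shift from boron to carbon in the Lewis adduct of a borane and an imine. The step starts from the Lewis adduct of the borane and the imine, and the B-N bond stays; the saddle point and the path are computed here for that adduct alone, in the gas phase.

What sits at the reacting atoms in the reactant? B8 carries two methyl groups and H8, is bonded to N1 and bears the formal negative charge. N1 bears the formal positive charge and carries a cyclobutyl group. C2 is a methylene end, with two hydrogens, joined to N1 by a double bond.

What does the product look like at those atoms? H8 passes from B8 to C2, and C2 is a methyl carbon on N1. B8 has three bonds, to its two methyl groups and to N1, and B8 and N1 are free of formal charge. C2-N1 drops to a single bond.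

Every barrier here is an electronic energy at B3LYP-D3(BJ)/def2-SVP; every structure stays as optimised in the gas phase; a solvent model changes the energy alone; as its zero a barrier has the reactant at its lowest located minimum. This step's barrier is 27.5 kcal/mol in the gas phase and 28.9 kcal/mol in a conductor-like polarizable continuum model of toluene; that makes a shift of +1.4 kcal/mol.

Taking the 108 counted steps of the class together, the median of the shifts is +1.4 kcal/mol, and +1.0 kcal/mol to +1.8 kcal/mol is the span of eight in ten; this step, itself counted, lies within that span.

For a further step that belongs to this class, the barrier in the conductor-like model of toluene is estimated as the one in the gas phase plus 1.4 kcal/mol, in most cases within 0.4 kcal/mol (so far does the span reach from its median); the margin speaks of the shift alone and leaves open whether the continuum model is right. For the step at hand, 27.5 kcal/mol plus 1.4 kcal/mol gives 28.9 kcal/mol, the very value computed in the conductor-like model of toluene, to the tenth; had nothing been added, 1.4 kcal/mol would lie between the two.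

How often such an estimate holds was counted on some computed cases of the class; for further cases it may hold less often.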